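Look at what the forecaster had in front of it, and you have what you have now: the drawn structures, the bonds that change, the level, the medium and the question. It saw nothing of the calculation. Here is the reaction as it was posed: `COc1c(OC)cc2c(c1)C[N:6](CCC=C1CCCCC1)CC2.C[CH2:7][Br:1]>>COc1cc2c(cc1OC)C[N@@+:6](CCC=C1CCCCC1)([CH2:7]C)CC2.[Br-:1]`

As drawn, the step is a substitution of halide by a tertiary amine.

What can you read off the drawing? N6 is a ring nitrogen with three carbon neighbours, and one of its substituents is a chain that holds an alkene. In the bromoethane, C7 is the methylene carbon and bears Br1. In the product N6 has four carbon neighbours and a positive charge, and Br1 is a bromide ion. So N6-C7 forms and C7-Br1 breaks.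

What barrier would you forecast from that? The forecaster reasoned that two neutral partners would give opposite charges here. With nothing around to stabilise them, it expected that separation to raise the barrier. It reasoned that attraction between the ammonium centre and the bromide would have to pay for the separation. The forecaster judged N6 to be a basic nitrogen with a fairly accessible lone pair. It expected the methyl group on C7 to hinder the attack. The forecaster reasoned that lost soft motions would add a further free-energy cost.

And the two bonds? The forecaster expected the carbon-bromine bond to be stretched clearly beyond its normal length. It expected the forming nitrogen-carbon bond to remain clearly longer than its final value, with the methyl group preventing a closer approach.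

Now you can open the calculation. The neural network potential OrbMol v2 yielded the energies and structures. Numbers mean gas-phase free energy (298 K, 1 atm, low modes after Grimme), counted from the complex of the two partners, unless said otherwise.

How high is the barrier? The computation yields a barrier of 30.4 kcal/mol. The blind forecast of 25.0 kcal/mol for the barrier came out 5.4 kcal/mol too low. The barrier is that of a single starting conformer.

What does the transition state look like? GFN2-xTB provided charges and Wiberg bond orders. The computed structure has N6-C7 with a bond order of 0.33 at the saddle point and C7-Br1 with a bond order of 0.53. The three reacting atoms make an angle N6-C7-Br1 of 160° in the transition state.

Now take C7-Br1. The optimised structures show C7-Br1 of length 1.96 Å in the path's first minimum and C7-Br1 at 2.52 Å at the transition state. The forecast of 2.55 Å for C7-Br1 turned out 0.03 Å too long.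

And the new bond? The geometries give an N6-C7 length of 1.51 Å in the path's last minimum and N6-C7 at 2.03 Å at the transition state. The forecast of 2.05 Å for N6-C7 lay 0.02 Å too long. The potential approximates ωB97M-V with def2-TZVPD.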